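What has to be made and what has to be broken in `CCC[C:5]([CH:7]=[CH2:2])=[CH2:6].C/[CH:9]=[CH:1]\[N+](=O)[O-]>>CCC[C:5]1=[CH:7][CH2:2][C@H:1]([N+](=O)[O-])[C@H:9](C)[CH2:6]1`? C2-C1 and C6-C9 are the new bonds. No bond breaks outright as drawn: C2-C7, C5-C6 and C1-C9 each drop to a single bond, and C7-C5 rises to a double bond. The step drawn here, read from left to right, is a Diels-Alder reaction.

A sceptic next asks what stands behind any energy for this step. Where was the structure found? The saddle point and the minima on both sides were optimised at B3LYP-D3(BJ)/def2-SVP, and every other level is a single point on those geometries. At that saddle point the reacting atoms form a ring of six atoms, in an endo arrangement. What does going to another level do to the barrier? How high is the barrier at each level? And what becomes of the reaction energy? The setting, unless another is named: electronic energy, B3LYP-D3(BJ)/def2-SVP, the gas phase, with a barrier measured from the separated molecules.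

Does the basis set alone matter here? In the calculation, with B3LYP-D3(BJ)/def2-SVP as the reference, B3LYP-D3(BJ)/6-31G(d)//B3LYP-D3(BJ)/def2-SVP moves the barrier, counted from the separated molecules, by no more than 0.5 kcal/mol, in electronic energy in the gas phase: the two values count as about the same. And a change of functional on the same basis set? Computed, with B3LYP-D3(BJ)/def2-SVP as the reference, PBE0-D3(BJ)/def2-SVP//B3LYP-D3(BJ)/def2-SVP gives a barrier, counted from the separated molecules, that is 1.7 kcal/mol lower, in electronic energy in the gas phase. For the next level on that basis set, with B3LYP-D3(BJ)/def2-SVP as the reference, ωB97X-D/def2-SVP//B3LYP-D3(BJ)/def2-SVP gives a barrier, counted from the separated molecules, that is 4.0 kcal/mol higher, in electronic energy in the gas phase. That leaves the two levels with a new functional and a new basis set at once. Take one of them: with B3LYP-D3(BJ)/def2-SVP as the reference, M06-2X/def2-TZVP//B3LYP-D3(BJ)/def2-SVP gives a barrier, counted from the separated molecules, that is 5.9 kcal/mol higher, in electronic energy in the gas phase. For the remaining one, with B3LYP-D3(BJ)/def2-SVP as the reference, ωB97M-V/def2-TZVP//B3LYP-D3(BJ)/def2-SVP gives a barrier, counted from the separated molecules, that is 6.8 kcal/mol higher, in electronic energy in the gas phase.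

Those are differences only, and a careful reader wants the barriers themselves. How high is each one? The calculation finds a 10.6 kcal/mol barrier above the separated molecules, in electronic energy at B3LYP-D3(BJ)/def2-SVP in the gas phase. Beside it stands a 10.1 kcal/mol barrier above the separated molecules, in electronic energy at B3LYP-D3(BJ)/6-31G(d)//B3LYP-D3(BJ)/def2-SVP in the gas phase. Then comes an 8.9 kcal/mol barrier above the separated molecules, in electronic energy at PBE0-D3(BJ)/def2-SVP//B3LYP-D3(BJ)/def2-SVP in the gas phase. Next comes a 14.6 kcal/mol barrier above the separated molecules, in electronic energy at ωB97X-D/def2-SVP//B3LYP-D3(BJ)/def2-SVP in the gas phase. The remaining two are a 16.5 kcal/mol barrier above the separated molecules, in electronic energy at M06-2X/def2-TZVP//B3LYP-D3(BJ)/def2-SVP in the gas phase and a 17.4 kcal/mol barrier above the separated molecules, in electronic energy at ωB97M-V/def2-TZVP//B3LYP-D3(BJ)/def2-SVP in the gas phase.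

One quantity is still open: what separates the two reactants from the ring product `CCCC1=CC[C@H]([N+](=O)[O-])[C@H](C)C1`? The starting value is a reaction energy that comes to -51.3 kcal/mol between the separate, relaxed molecules of the two sides, in electronic energy at B3LYP-D3(BJ)/def2-SVP in the gas phase. Next stand a reaction energy that comes to -50.4 kcal/mol between the separate, relaxed molecules of the two sides, in electronic energy at B3LYP-D3(BJ)/6-31G(d)//B3LYP-D3(BJ)/def2-SVP in the gas phase and a reaction energy that comes to -61.3 kcal/mol between the separate, relaxed molecules of the two sides, in electronic energy at PBE0-D3(BJ)/def2-SVP//B3LYP-D3(BJ)/def2-SVP in the gas phase. Then comes a reaction energy that comes to -59.1 kcal/mol between the separate, relaxed molecules of the two sides, in electronic energy at ωB97X-D/def2-SVP//B3LYP-D3(BJ)/def2-SVP in the gas phase. The remaining two are a reaction energy that comes to -49.8 kcal/mol between the separate, relaxed molecules of the two sides, in electronic energy at M06-2X/def2-TZVP//B3LYP-D3(BJ)/def2-SVP in the gas phase and a reaction energy that comes to -51.9 kcal/mol between the separate, relaxed molecules of the two sides, in electronic energy at ωB97M-V/def2-TZVP//B3LYP-D3(BJ)/def2-SVP in the gas phase.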